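Two bonds are at stake in `CC(C)(c1ccc(F)cc1)[S@H+:7][SiH2-:1]>>CC(C)(c1ccc(F)cc1)[S:7][SiH3:1]`: Si1-H7 has to be made and S7-H7 has to be broken.

As drawn, from left to right, this step is a shift of a hydrogen from sulfur to silicon in the Lewis adduct of a silylene with a single thiol molecule, the second half of the insertion into the S-H bond, computed in the gas phase.

The molecule on the left carries two formal charges on neighbouring atoms, a plus on S7 and a minus on Si1, and is neutral overall. S7 has three bonds: to Si1, to H7, and to a carbon that bears two methyl groups and a benzene ring. That ring has a fluorine para to this carbon. Si1 has three bonds as well: to S7 and to two hydrogens other than the former H7.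

The molecule on the right is a neutral silyl sulfide with no formal charge on any atom. Its S7 has two bonds, to Si1 and to the carbon with the two methyl groups. Its Si1 has four bonds: to S7, to the former H7 and to the two other hydrogens, which makes a silyl group with three hydrogens. On this side the new bond is Si1-H7. The S7-H7 bond is gone, and H7 passes from sulfur to silicon. The plus on S7 and the minus on Si1 are gone with it.

By reaction energy is meant the difference between the reactant and the product, each at its lowest located minimum; the geometries come from B3LYP-D3(BJ)/def2-SVP and stay the same at both levels; all energies are electronic energies in the gas phase.

From B3LYP-D3(BJ)/def2-SVP to ωB97M-V/def2-TZVP this step's reaction energy goes from -42.6 kcal/mol to -44.9 kcal/mol, a shift of -2.3 kcal/mol.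

Within the class, over 141 counted steps, the same change of level shifts the reaction energy by -1.7 kcal/mol in the median, by -2.5 kcal/mol to -0.9 kcal/mol in eight of ten; this step is among those counted and lies inside that span.

As to a further step of the class, its reaction energy at B3LYP-D3(BJ)/def2-SVP less 1.7 kcal/mol stands for the one at ωB97M-V/def2-TZVP, usually to within 0.8 kcal/mol (how far that span reaches from its median); that margin is on the change of level alone.

For this step the rule yields -42.6 kcal/mol less 1.7 kcal/mol, that is -44.3 kcal/mol, against -44.9 kcal/mol at ωB97M-V/def2-TZVP; the difference, 0.6 kcal/mol, is inside the margin; the rule aside, 2.3 kcal/mol separates the value at B3LYP-D3(BJ)/def2-SVP from the value at ωB97M-V/def2-TZVP.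

How often such an estimate holds was counted on some computed cases of the class; for further cases it may hold less often.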